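The forecaster saw the structures, the bonds that change, the level, the medium and the question asked. It saw no number of the calculation. I begin where it began, with the drawing: `FC(F)[C:10]([CH:6]=[C:2]=[O:3])=[O:9].C1C[C:7](=[O:8])C1>>FC(F)[C:10]1=[CH:6][C:2](=[O:3])[O:8][C:7]2(CCC2)[O:9]1`

As drawn, from left to right, this step is a [4+2] cycloaddition of an alpha-oxoketene with a carbonyl compound to a 1,3-dioxin-4-one. Partner A is `[O:3]=[C:2]=[CH:6][C:10](=[O:9])C(F)F`, which bears C2, O3, C6, O9 and C10, and partner B is `[O:8]=[C:7]1CCC1`, which bears C7 and O8.

I read the labels one at a time. In partner A, C2 carries O3 as the ketene end, and C2 is joined to C6. C6 is joined to C10, and C10 carries O9 and the difluoromethyl group. In partner B, C7 carries O8 and belongs to a four-membered ring. Two bonds form: O9-C7 and C2-O8. The product holds a six-membered ring, and that ring shares one carbon with the four-membered ring.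

Now I retell the reasoning made from those structures. It pictured partner A as a four-atom unit running from O9 through C10 and C6 to C2. The forecaster reasoned that C2 would be strongly electrophilic. The forecaster argued that the difluoromethyl group would pull electron density along the chain. It judged O8 a reasonable donor, so it expected C2-O8 to be substantially formed at the transition state. The forecaster thought O9 a modest nucleophile and C7 a ketone carbon flanked by two alkyl groups. The forecaster concluded that O9-C7 should still be quite long at that point. For the barrier it reasoned from a highly activated ketene and from partners already oriented in the complex. The forecaster guessed a figure for that barrier. The forecaster concluded that a bond advanced beside a bond at its start would put the transition state in the central region.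

I open the calculation at the saddle point. It has a single imaginary frequency of 173i cm-1. I start with the carbon-oxygen bond at C7. The optimised structure has O9-C7 measuring 2.25 Å at the transition state. The forecast of 2.25 Å for O9-C7 came out exactly right, which counts as a hit.

I turn to the bond at C2. The same structure has C2-O8 measuring 1.87 Å. The forecast of 1.78 Å for C2-O8 came out 0.09 Å too short, which counts as a hit.

I look at the imaginary mode. O9-C7 makes up 43% of the stretching of the two forming bonds in the imaginary mode, and C2-O8 makes up 57% of the stretching of the two forming bonds in the imaginary mode.

Now the end of the path, for a yardstick. The computed product has O9-C7 measuring 1.43 Å at the product end of the path and C2-O8 measuring 1.38 Å.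

Next I want bond orders. By bond order is meant the Wiberg bond order in the IAO basis, by charge the IAO charge, at B3LYP-D3(BJ)/def2-SVP. I walk along the chain of partner A. There I find C10-C6 with a bond order of 1.27 at the transition state, O9-C10 with a bond order of 1.60 and C6-C2 with a bond order of 1.38. The ketene end has O3-C2 with a bond order of 2.00. Partner B has C7-O8 with a bond order of 1.64.

Now the two forming bonds. The saddle point carries O9-C7 with a bond order of 0.14 and C2-O8 with a bond order of 0.36. How far has each come? O9-C7 has made 14% of its change in bond order, and C2-O8 has made 36% of its change in bond order. On average the two forming bonds stand at 25% of their change in bond order. Position along the path comes next. The blind forecast that the transition state would be central does not hold: the saddle point is early.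

Charge moves between the partners as well. Partner A has taken up 0.19 e of charge at the transition state, and partner B has given up 0.19 e of charge at the transition state.

Energy is my last question. What follows is electronic energy at ωB97M-V/def2-TZVP on geometries from B3LYP-D3(BJ)/def2-SVP in the gas phase wherever nothing else is named, with each barrier counted from the complex of the two partners. What does each partner pay for its shape? The electronic distortion energy of partner B at B3LYP-D3(BJ)/def2-SVP in the gas phase, 2.9 kcal/mol, is smaller than that of partner A, 17.5 kcal/mol. The distorted partners meet with an electronic interaction energy of -24.3 kcal/mol between the two distorted partners at the transition state at B3LYP-D3(BJ)/def2-SVP in the gas phase. The path ends with a -22.0 kcal/mol reaction energy in electronic energy between the minima at the two ends of the path at ωB97M-V/def2-TZVP//B3LYP-D3(BJ)/def2-SVP in the gas phase.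

How high is the climb? The calculation gives a 7.9 kcal/mol barrier in electronic energy above the complex of the two partners at ωB97M-V/def2-TZVP//B3LYP-D3(BJ)/def2-SVP in the gas phase. The blind forecast of 13.0 kcal/mol for the barrier in electronic energy above the complex of the two partners at ωB97M-V/def2-TZVP//B3LYP-D3(BJ)/def2-SVP in the gas phase came out 5.1 kcal/mol too high.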